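`COC(=O)[N:4]=[N+:2]=[N-:6].C[CH:8]=[CH2:5]>>COC(=O)[N:4]1[N:2]=[N:6][C@H:8](C)[CH2:5]1`

`COC(=O)[N:4]=[N+:2]=[N-:6].CC(=O)N[CH:8]=[CH2:5]>>COC(=O)[N:4]1[N:2]=[N:6][C@H:8](NC(C)=O)[CH2:5]1`

Each of the two reactions drawn here, read from left to right, is a 1,3-dipolar cycloaddition of an azide to an alkene.

Same in both: the azide. Its chain runs N4, N2, N6, with N2 the central, positively charged atom and N6 the negatively charged end as drawn. N4 is bonded to a carbonyl carbon that also carries a methoxy group, which makes the molecule a methyl ester with the azide chain on the carbonyl carbon. Also the same: the alkene's double bond C5-C8, with C5 a terminal methylene carbon and C8 carrying one hydrogen and the varied group. In the methyl member the alkene is propene. In the acetamido member, C8 is bonded to the nitrogen of an acetamido group, and that nitrogen keeps its hydrogen. For both members, two bonds form: N4-C5 and N6-C8. Nothing is drawn as breaking outright; N4-N2 drops to a single bond, and C5-C8 drops to a single bond. The one change between the members is the group on C8, and C8 is an atom that gains a bond. Each product is a five-membered triazoline ring of N4, N2, N6, C8 and C5, with a double bond between N2 and N6. N4 keeps its ester group, C5 is a ring methylene, and C8 is a stereocentre bearing the methyl or acetamido group.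

The barriers are given at B3LYP-D3(BJ)/def2-SVP, in the gas phase, all of them; which barrier is the lower is said only for gaps over 1.0 kcal/mol; both members' barriers are counted from the separated molecules; the geometries come from B3LYP-D3(BJ)/def2-SVP for both kinds of energy, the harmonic frequencies from the same level; a zero-point-corrected energy holds the electronic energy and the zero-point energy of the harmonic vibrations.

In electronic energy the calculation gives 13.9 kcal/mol for the methyl member and 17.6 kcal/mol for the acetamido member, a gap of 3.7 kcal/mol with the methyl member as the lower.

In the zero-point-corrected energy, the methyl member has a barrier of 15.1 kcal/mol and the acetamido member one of 18.7 kcal/mol, a gap of 3.6 kcal/mol with the methyl member as the lower.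

The change from electronic energy to the zero-point-corrected energy moves the methyl member's barrier by +1.2 kcal/mol and the acetamido member's by +1.1 kcal/mol; the gap between the two, counted as the acetamido member's barrier less the methyl member's, changes from +3.7 kcal/mol to +3.6 kcal/mol, by 0.1 kcal/mol.

Taking the counted pairs of the class together, 837 pairs of 758 reactions, the median size of a barrier's move is 1.2 kcal/mol, that of a gap's move 0.1 kcal/mol; 0.2 kcal/mol or less is the move of eight gaps in ten; taken over the 487 pairs whose gap is called in electronic energy: the same order in the zero-point-corrected energy in 466, the other order in none, too close to call in 21; this pair is one of those counted.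

With a further pair of the class in view, the estimate of the gap in the zero-point-corrected energy is the gap in electronic energy, to within 0.2 kcal/mol in eight cases of ten; a barrier by itself moves by 1.2 kcal/mol in the median, at least twice as far as a gap (0.1 kcal/mol); the 0.2 kcal/mol comes from the spread of the gaps' moves and says nothing of the error of the harmonic treatment.

For this pair the gap's move is 0.1 kcal/mol: within the 0.2 kcal/mol that covers eight cases of ten; the order of the two holds, with the methyl member the lower in electronic energy as in the zero-point-corrected energy.

How often such an estimate holds was counted on some computed cases of the class; for further cases it may hold less often.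

The electronic barriers are better taken from ωB97M-V/def2-TZVP, which on the same geometries gives 21.1 kcal/mol for the methyl member and 25.2 kcal/mol for the acetamido member.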